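Notes to self on the loss of dihydrogen from the spiro oxetane `C1NC12COC2`. The forecaster thought of a three-atom extrusion as soon as it saw the structures. Both hydrogens sit on one carbon, and they leave as a pair.

What the drawing says, with labels: `C1NC12C[O:5][CH2:3]2>>C1N[C@@]12C[O+:5]=[C-:3]2.[H][H]`. C3 is a methylene carbon in the four-membered ring and is bonded to the ring oxygen O5. It carries H3a and H3b. C3-H3a breaks, C3-H3b breaks, and H3a-H3b forms. In the drawn product C3 has a formal negative charge and O5 a formal positive charge, and C3-O5 rises to a double bond. The reacting atoms C3, H3a and H3b make a ring of three atoms at the transition state. The three-membered ring with the nitrogen shares the spiro carbon next to C3 and has no part in the list of bonds that change.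

Now the forecast, kept short. The forecaster reasoned that such an extrusion should be costly, since two strong bonds from carbon to hydrogen would have to be largely broken before the new bond between the hydrogens could repay anything. It thought that this repayment would begin only once the two hydrogens had come close to each other. The forecaster argued that the neighbouring oxygen should help, because its lone pair could feed the orbital emptying on C3 in the later part of the path. The forecaster held that the small ring would limit how well the oxygen could align, and that the divalent carbon product would still be a high-energy species. From all this the forecaster expected a high barrier, eased somewhat by the oxygen. On the look of the saddle point the forecaster expected a late and uneven structure. It pictured one carbon-hydrogen bond stretched further than the other, and it expected the two hydrogens to stand already near their final separation. For C3-H3b it guessed a clearly stretched bond.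

Then the calculation, geometry to begin with. At the start it gives C3-H3a at 1.11 Å at the reactant end of the path and C3-H3b at 1.11 Å. The saddle point shows 1.00 Å for H3a-H3b and 1.84 Å for C3-H3a and 1.24 Å for C3-H3b at the transition state. For reference on the new bond, the calculation gives H3a-H3b at 0.76 Å at the product end of the path. On the two bonds from carbon, C3-H3a at the transition state, 1.84 Å, is longer than C3-H3b, 1.24 Å.

Next question: how far have the bonds changed at that point? A convention is needed here: by bond order is meant the Wiberg bond order in the IAO basis, by charge the IAO charge, at B3LYP-D3(BJ)/def2-SVP. The calculation finds that C3-H3a has covered 47% of the way to its product bond order at the transition state, and that C3-H3b has covered 37% of the way to its product bond order. For the new bond, H3a-H3b has covered 35% of the way to its product bond order. As an overall figure, the three forming and breaking bonds have made 40% of their change in bond order on average. For the bond to oxygen the calculation gives a bond order of 1.20 for C3-O5. On the course of the path, along the path the bonds change in one stage.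

The charges on the two hydrogens are worth a line for later. At the start the calculation gives H3a with a charge of 0.12 e at the reactant end of the path and H3b with a charge of 0.12 e. At the saddle point it gives H3a with a charge of -0.10 e at the transition state and H3b with a charge of 0.15 e.

Now the energies, and the convention comes before them: energies are given in electronic energy at M06-2X/def2-TZVP//B3LYP-D3(BJ)/def2-SVP in the gas phase, unless something else is named, and a barrier is counted from the minimum at the reactant end of the path. The calculation gives a barrier of 92.2 kcal/mol in electronic energy above the minimum at the reactant end of the path at M06-2X/def2-TZVP//B3LYP-D3(BJ)/def2-SVP in the gas phase. For the whole step it gives a reaction energy of 71.0 kcal/mol in electronic energy between the minima at the two ends of the path at M06-2X/def2-TZVP//B3LYP-D3(BJ)/def2-SVP in the gas phase.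

Verdicts, item by item. On the height of the climb: the blind forecast of 86.0 kcal/mol for the barrier in electronic energy above the minimum at the reactant end of the path at M06-2X/def2-TZVP//B3LYP-D3(BJ)/def2-SVP in the gas phase came out 6.2 kcal/mol too low. On where the saddle point lies along the path: the blind forecast that the transition state would be late does not hold: the transition state is early. On the distance between the two hydrogens: the blind forecast of 0.95 Å for H3a-H3b at the transition state came out 0.05 Å too short, which counts as a hit. On the bond from carbon that was asked about: the forecast of 1.45 Å for C3-H3b came out 0.21 Å too long.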